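`C[CH:8](O)[C:2](C)(O)[NH:7][CH2:5]N`

As drawn, a hydroxyl group and a methyl group sit on C8 and likewise on C2, and an amino group sits on C5, in the step `C[CH:8](O)[C:2](C)(O)[NH:7][CH2:5]N>>C[C-:2](O)/[NH+:7]=[CH:5]\N.C[CH2:8]O`. The steps classed with this one are steps that start from one molecule, taken from two public data sets and computed anew; they share one pattern of bonds with it: a carbon-hydrogen bond forms, a carbon-carbon bond breaks, a carbon-hydrogen bond breaks and a carbon-nitrogen single bond becomes a double bond. The sorting looks at the changing bonds and at which of them share an atom, at nothing beyond in the molecule; the members hold up to 10 non-hydrogen atoms. The reactant `C[CH:8](O)[C:2](C)(O)[NH:7][CH2:5]N` is one open-chain molecule whose backbone runs through C8, C2, N7 and C5. C8 bears one hydrogen besides its methyl and hydroxyl groups. C2 bears no hydrogen at all: its four bonds go to C8, N7, a methyl carbon and a hydroxyl oxygen. N7 is a secondary amine nitrogen that joins C2 to C5. C5 carries two nitrogens, N7 and the amino nitrogen, and two hydrogens, one of which is H5. Between C5 and C8 stand two atoms, N7 and C2. Two bonds break in the step: C2-C8, which parts the molecule into two fragments, and C5-H5. One bond forms, C8-H5, and it places H5 on the carbon that has lost C2. The two-carbon fragment is ethanol, `CCO`. In the other product, `C[C-:2](O)/[NH+:7]=[CH:5]\N`, C5 now bears a single hydrogen and is drawn double-bonded to N7, N7 carries a formal positive charge, and C2, left with three neighbours, carries a formal negative charge. In this class one molecule passes through the saddle point; level, geometries and harmonic frequencies: B3LYP-D3(BJ)/def2-SVP, gas phase; both barriers count from the minimum at the reactant end of the path. No vibration is ever at rest; what all of them keep at absolute zero is the zero-point energy, and its change enters the barrier. This step has an electronic barrier of 78.3 kcal/mol; with zero-point energy it stands at 72.1 kcal/mol: a correction of -6.2 kcal/mol. 69 steps of the class are counted: their median correction is -5.8 kcal/mol, and four of five run from -6.5 kcal/mol to -4.4 kcal/mol; this step's correction lies inside that range. The rule to carry over: electronic barrier less 5.8 kcal/mol gives the barrier with zero-point energy, within 1.4 kcal/mol for at least four in five counted steps. 78.3 kcal/mol less 5.8 kcal/mol leaves 72.5 kcal/mol; computed: 72.1 kcal/mol; the gap, 0.4 kcal/mol, lies inside the margin. B3LYP-D3(BJ)/def2-SVP puts this step's electronic barrier too low: on the same geometries ωB97M-V/def2-TZVP gives 90.6 kcal/mol.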